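Read the drawing for what sits on the reacting atoms: `[C@]([CH:6]=[CH2:2])(/C=C/c1cc2c(cc1)oc([nH]2)=S)(C)CCC=C(C)C.C1CCC([C:4]#[N+:7][O-:3])CC1>>C1CCCCC1[C:4]1[CH2:2][C@H:6]([O:3][N:7]=1)[C@@](/C=C/c1ccc2oc([nH]c2c1)=S)(CCC=C(C)C)C`. On the left, C2 is the terminal methylene of a vinyl group. C6 is the inner carbon of that vinyl group, and it carries one hydrogen and a quaternary carbon. That quaternary carbon also bears a methyl group, a side chain that ends in a carbon-carbon double bond, and a second alkene unit that carries a fused two-ring system. In the partner, C4 carries a cyclohexyl ring and is drawn with a triple bond to N7, and N7 carries O3. The reaction is a cycloaddition of a nitrile oxide to a terminal alkene. On the right, C2-C4 forms and C6-O3 forms. C2-C6 becomes single. C4-N7 is drawn as a double bond in the product. The product carries a new five-membered ring.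

The forecaster saw the drawings, the bonds that change, the method and what was asked, and no number. The forecaster expected C2-C4 to be the shorter of the two forming bonds at the transition state. The forecaster reasoned that a bond between two carbons would have better orbital overlap and would meet no obstruction at C2. The forecaster reasoned that the neighbouring quaternary carbon would push O3 away from C6 and lengthen that contact.

For the barrier, the forecaster expected a value close to those of parent additions of this type. The forecaster reasoned that the bent dipole would pay a distortion cost, and that this cost would be the main part of the barrier. The forecaster reasoned that the quaternary carbon would separate the vinyl group from the styrenyl unit, and that the branching next to C6 would add a slight penalty. The forecaster thought that attraction between the large substrate and the cyclohexyl ring in the gas phase would offset that penalty. Structures and energies were taken from OrbMol v2, a neural network potential. The potential approximates ωB97M-V/def2-TZVPD. A small network trained on similar steps at the potential's target DFT level corrected geometries and energies alike.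

Now the saddle point. In the calculation, it has C2-C4 measuring 2.18 Å and C6-O3 at 2.31 Å in the transition structure. The forecast of 2.24 Å for C2-C4 lay 0.06 Å too long. The forecast of 2.42 Å for C6-O3 was 0.11 Å too long. Bond orders (Wiberg) and charges were computed with GFN2-xTB. The two forming bonds show a bond order of 0.27 for C2-C4 in the transition state and a bond order of 0.18 for C6-O3. Among the bonds present in the reactants, the saddle point has a bond order of 1.69 for C2-C6, a bond order of 2.11 for C4-N7 and a bond order of 1.35 for N7-O3.

How high is the climb? The measure is gas-phase electronic energy, from the isolated molecules. The step has a 9.2 kcal/mol barrier. The blind guess of 12.0 kcal/mol for the barrier came out 2.8 kcal/mol too high. Across the whole step, the calculation puts a -54.1 kcal/mol reaction energy between the separate, relaxed molecules of the two sides. The path began from one initial conformer.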